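An imine carbon, a carbon bearing two nitrogen groups and a charged carbon-nitrogen unit stand in a row in the step `[H]/N=[C:5](\C)[C:9](N)(NC)[C-:2]=[NH2+:1]>>[H]/N=[C:5](C)/[C:2]([NH2:1])=[C:9](/N)NC`. A carbon-carbon bond forms, a carbon-carbon bond breaks, a carbon-carbon single bond becomes a double bond and a carbon-nitrogen double bond becomes a single bond: this step and the other members of its class, steps that start from one molecule, taken from a public data set and computed anew, share this pattern of bonds. For the class it counts which bonds change and which of them share an atom, nothing else in the molecule; no member has more than 10 non-hydrogen atoms.

What does each reacting atom carry in the reactant? C5 is the imine carbon: it bears a methyl group, a double bond to a nitrogen with one hydrogen, and a single bond to C9. C9 has four single bonds, to an amino group, a methylamino group, C5 and C2. C2 has two neighbours, C9 and N1, and is drawn with a negative formal charge. N1 carries two hydrogens and a positive formal charge, and is joined to C2 by a double bond.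

Which bonds change, and between which atoms? C2-C5 forms and C9-C5 breaks, so C5, with its methyl group and imine nitrogen, changes its neighbour from C9 to C2. C2-N1 drops to a single bond and C9-C2 rises to a double bond.

What is new in the product? Its formal charges are gone. N1 is now an amino group on C2, and the new carbon-carbon double bond carries three nitrogen groups, two of them on C9.

Barriers from the minimum at the reactant end of the path, in electronic energy, in the gas phase, on geometries optimised at B3LYP-D3(BJ)/def2-SVP. This step's barrier is 21.3 kcal/mol at B3LYP/def2-SVP and 22.2 kcal/mol at B3LYP-D3(BJ)/def2-SVP: it moves by +0.9 kcal/mol. Among the 137 steps of its class computed alike the median move is +0.2 kcal/mol; between -0.4 kcal/mol and +0.6 kcal/mol lie eight of ten: this step lies over the upper end of that span. A small median move, +0.2 kcal/mol: the allowance is what to mind; what carries over to a next step computed alike is the barrier at B3LYP/def2-SVP plus the class's median, with an allowance of 0.6 kcal/mol, as an estimate of the barrier at B3LYP-D3(BJ)/def2-SVP: in the class itself that held for eight of ten or more of the steps. Left as it stands, this step's 21.3 kcal/mol at B3LYP/def2-SVP lies 0.9 kcal/mol from its barrier at B3LYP-D3(BJ)/def2-SVP; adding the median gives 21.5 kcal/mol and leaves 0.7 kcal/mol: outside the allowance. This step is itself among the 137 steps counted.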